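`CCCC[c:3]1[n:8][n:6][n:2](C)[n:1]1`

A straight butyl chain sits on C3 and a methyl group sits on N2, and those two groups are all that the reacting atoms carry. The step as drawn is `CCCC[c:3]1[n:8][n:6][n:2](C)[n:1]1>>CCCC[C:3]#[N+:1][N-:2]C.[N:8]#[N:6]`. The step drawn here, read from left to right, is a loss of dinitrogen from a 2-substituted tetrazole to a nitrile imine.

The reactant, `CCCC[c:3]1[n:8][n:6][n:2](C)[n:1]1`, is a five-membered ring built from one carbon and four nitrogens. Every ring atom is drawn without hydrogen, and N1, N6 and N8 bear no group of any kind. N6 and N8 are neighbours in the ring, lying between C3 and N2 on one side of it. On the product side stand two molecules. One is dinitrogen, `[N:8]#[N:6]`, made of N6 and N8 joined by a triple bond. The other is the open chain `CCCC[C:3]#[N+:1][N-:2]C`, running C3, N1, N2. Two ring bonds break, C3-N8 and N2-N6, and the ring opens at those two places. Each of them joins a substituted ring atom to a bare nitrogen: C3-N8 at the butyl end, N2-N6 at the methyl end. No bond appears between atoms that were apart in the reactant: C3-N1 and N6-N8 are ring bonds on the left and are drawn as triple bonds on the right. The reactant is drawn with no formal charges, whereas in the chain N1 carries a formal positive charge and N2 a formal negative charge.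

Everything here is at B3LYP-D3(BJ)/def2-SVP in the gas phase, the geometries and harmonic frequencies too; both reaction energies are taken between the separate, relaxed molecules of the two sides, the reactant side's energy being taken off the product side's; in this class one molecule becomes two; each species counts as an ideal gas at 1 atm, 298.15 K. In electronic energy the reaction energy is 27.4 kcal/mol, in free energy 11.3 kcal/mol: this step's correction comes to -16.1 kcal/mol. One molecule ends as two, so vibration has turned into free motion: the entropy term alone comes to -12.7 kcal/mol; zero-point energy and thermal enthalpy make up the other -3.4 kcal/mol of the correction. Over all 8,144 computed steps in which one molecule becomes two, whatever their class, none larger than 24 non-hydrogen atoms, the corrections centre on a median of -15.1 kcal/mol, with four in five between -17.1 kcal/mol and -13.3 kcal/mol; for a step whose class is not counted, that gives: electronic reaction energy less 15.1 kcal/mol, margin 2.0 kcal/mol. That margin comes from the steps counted, most of which lose a small molecule, and does not hold for every class: many steps that split a molecule take off about 18 kcal/mol. -16.5 kcal/mol is the median correction of 274 counted steps of this one class; four in five of them lie from -17.2 kcal/mol to -15.7 kcal/mol; this step's own correction lies inside that range. The class's rule gives a further step's reaction energy in free energy as its electronic reaction energy less 16.5 kcal/mol, give or take 0.8 kcal/mol, that range's farthest reach from its median; the two margins come from how far the corrections scatter; the error of the level itself is in neither. Here the rule by the count of molecules yields 12.3 kcal/mol and the calculation 11.3 kcal/mol: a gap of 1.0 kcal/mol, inside that rule's margin of 2.0 kcal/mol. The class's rule yields 27.4 kcal/mol less 16.5 kcal/mol, that is 10.9 kcal/mol, and leaves 0.4 kcal/mol to the computed 11.3 kcal/mol: inside the class's margin of 0.8 kcal/mol; the nearer estimate is the class's.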